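Let us start with the one thing we change. In `C=[C:5]=[N:7]/[CH:2]=[CH:4]\C` the carbon C2 carries a hydrogen; in `C=[C:5]=[N:7]/[C:2](O)=[CH:4]\C` the same carbon carries a hydroxy group. Everything else on the board stays as drawn: the methyl group on C4, the terminal methylene on C5, the nitrogen N7 between C5 and C2.

Where does C2 sit relative to the atoms that react? The ring that closes has four atoms: C4, C5, N7 and C2. The new bond is C4-C5, giving `C=[C:5]1[N:7]=[CH:2][CH:4]1C` and `C=[C:5]1[N:7]=[C:2](O)[CH:4]1C`. C2 itself takes no new partner. It is an inner atom of the chain, bonded to C4 on one side and to N7 on the other. As drawn, C2-C4 drops to a single bond and C2-N7 rises to a double bond, while N7-C5 drops to a single bond. The changed group is on a ring atom that touches two of the three bonds being reshuffled, and it is next to one end of the bond that forms.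

That leaves us with questions. What does the hydroxy group do to the height of the barrier? How long is the closing bond at each saddle point? Where along the path does each saddle point lie? Where does each step end in energy?

For the energies we need a convention: what follows is electronic energy at ωB97M-V/def2-TZVP on geometries from B3LYP-D3(BJ)/def2-SVP in the gas phase wherever nothing else is named, with each barrier counted from the minimum at the reactant end of the path. On the barrier, the calculation gives a clear answer: from the hydrogen member to the hydroxy member the barrier in electronic energy above the minimum at the reactant end of the path at ωB97M-V/def2-TZVP//B3LYP-D3(BJ)/def2-SVP in the gas phase goes down by 8.0 kcal/mol, from 42.1 kcal/mol to 34.1 kcal/mol.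

Now we look at the two transition states, and the bond to ask about is the one next to the changed carbon, C4-C5. According to the calculation, C4-C5 at the transition state of the hydroxy member, 2.14 Å, is longer than that bond at the transition state of the hydrogen member, 2.09 Å. As for the position on the path, the transition state is central in both members.

That brings us to the end of each step, where C2 is doubly bonded to N7 in the four-membered ring. The calculation finds that the reaction energy in electronic energy between the minima at the two ends of the path at ωB97M-V/def2-TZVP//B3LYP-D3(BJ)/def2-SVP in the gas phase for the hydroxy member, -10.7 kcal/mol, is lower than that for the hydrogen member, -1.0 kcal/mol.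

One more look, with the energies of the geometry's own method. For the parent we get a 44.3 kcal/mol barrier in electronic energy above the minimum at the reactant end of the path at B3LYP-D3(BJ)/def2-SVP in the gas phase for the hydrogen member. For the other one we get a 35.5 kcal/mol barrier in electronic energy above the minimum at the reactant end of the path at B3LYP-D3(BJ)/def2-SVP in the gas phase for the hydroxy member.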